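The step as drawn is `C1(N(CCC1)[C@@H]1c2c(ccc(c2)[N+](=O)[O-])C(C)(C)[C@@H]1[OH:8])=O.Cn1c[n+:7](cc1)[C:3](C)=O.CC(C([O-:9])=O)C>>C1CCN([C@@H]2c3c(C(C)([C@@H]2[O:8][C:3](C)=O)C)ccc([N+](=O)[O-])c3)C1=O.C(=O)(C(C)C)[OH:9].Cn1c[n:7]cc1`. The substrate carries its hydroxyl group on a ring carbon between a carbon with two methyl groups and a carbon bearing the lactam nitrogen. In the acetyl methylimidazolium, the acetyl carbon C3 is bonded to the ring nitrogen N7, which bears the formal positive charge. The isobutyrate bears its negative charge on O9.

What changes across the arrow? O8-C3 and H8-O9 form, while C3-N7 and O8-H8 break. On the right, the ester oxygen O8 is bonded to C3, the former H8 is bonded to O9, and the ring appears as neutral methylimidazole.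

In kind, the step is an acyl transfer from an acyl imidazolium ion to an alcohol, with a carboxylate taking the proton.

How high should the barrier be? The forecaster was given the drawings, the changing bonds, the method and the questions, but no number. The forecaster reasoned that the acetyl methylimidazolium is a very strong electrophile. It reasoned that a naked carboxylate removing the proton would greatly increase the nucleophilicity of O8. The forecaster expected the cost to lie mainly in breaking the ion-pair organisation, pyramidalising C3 and losing the carbonyl conjugation. The forecaster concluded with one figure for the barrier.

What should the two bonds at C3 look like in the transition state? The forecaster reasoned that imidazole is an excellent leaving group. It pictured one tetrahedral-like transition state with bond making and breaking fairly balanced around C3. The forecaster judged addition to be the hard part. It expected C3-N7 to be stretched moderately and O8-C3 to remain long.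

Now the calculation. Behind both energies and geometries stands OrbMol v2 (a neural network potential). The potential approximates ωB97M-V with def2-TZVPD. A small network trained on like steps at the potential's target DFT level corrected the electronic energies. Gas-phase electronic energy is meant, measured from the minimum at the start of the path; at the start of the path the molecules lie together as a single complex.

What is the barrier? The step faces a 9.8 kcal/mol barrier. The blind guess of 12.0 kcal/mol for the barrier proved 2.2 kcal/mol too high. For the whole step there is an energy of reaction of -19.5 kcal/mol between the two end minima, the products lying together as one complex. The start is one located arrangement of the partners, in one conformer, which need not be the lowest.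

Where does H8 stand? The hydroxyl group of the reactant has O8-H8 at 1.00 Å at the reactant end, and the acid among the products has an H8-O9 separation of 0.98 Å at the product end of the path. The saddle point holds H8 with an O8-H8 separation of 1.27 Å at the saddle and an H8-O9 distance of 1.16 Å in the transition structure. GFN2-xTB yielded the bond orders, of Wiberg's kind. Those two bonds carry a bond order of 0.33 for O8-H8 in the transition state and a bond order of 0.49 for H8-O9.

What surrounds C3? The optimised saddle point carries a bond order of 0.40 for O8-C3 and a bond order of 0.80 for C3-N7.

Take the forming bond to the alcohol oxygen. The computation yields O8-C3 at 1.36 Å at the product end of the path and an O8-C3 distance of 1.89 Å in the transition state. The forecast of 1.75 Å for O8-C3 turned out 0.14 Å too short.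

The bond to the ring nitrogen remains. The computed structures give C3-N7 measuring 1.47 Å at the path's reactant end and a C3-N7 distance of 1.53 Å in the transition structure. The guess of 1.62 Å for C3-N7 ended up 0.09 Å too long. Electronic energies contain no zero-point energy, while a hydrogen moves in this step. At the end of this path the imidazole has left the carbon; a shallow tetrahedral adduct on the way is not ruled out at the reference level.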